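Read the groups off the drawing with me, the ones on and next to the reacting atoms: `N[O:5]/[CH:8]=[C:4](/N)[CH:9]=O>>N[C:4]#[CH:8].N[O:5][CH:9]=O`. The class of this step gathers steps that start from one molecule, drawn from a public data set and recomputed at one level, in each of which, as here, a carbon-oxygen bond forms, a carbon-carbon bond breaks, a carbon-oxygen bond breaks and a carbon-carbon double bond becomes a triple bond. Membership goes by the changing bonds and by which of them share an atom, not by what else the molecule bears; the largest member has 10 non-hydrogen atoms.

What do you see on the left? You see one open-chain molecule built round the double bond C4-C8. What sits on C8? A hydrogen and O5, and O5 in turn carries an amino group. What sits on C4? Another amino group and the formyl carbon C9, which bears a hydrogen and a doubly bonded oxygen. C4 itself bears no hydrogen. On the right, that one molecule has become two.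

Which bonds must change to get there? C8-O5 breaks, and C4-C9 breaks. The new bond C9-O5 forms, and C4-C8 rises to a triple bond. Which atoms take part? At the saddle point, the reacting atoms C4, C8, O5 and C9 make a ring of four atoms. And what do you have at the end? One product is an alkyne, with the amino group on C4 and a hydrogen on C8 at the new triple bond. In the other product, O5 bears the amino group and the formyl group.

In this class one molecule passes through the saddle point; level, geometries and harmonic frequencies: B3LYP-D3(BJ)/def2-SVP; an ideal gas, 298.15 K, 1 atm; barriers count from the minimum at the reactant end of the path. The Gibbs free energy of activation is the electronic barrier plus the changes in zero-point energy and thermal enthalpy, plus the entropy term, which is minus the temperature times the change in entropy. This step's barrier goes from 70.3 kcal/mol in electronic energy to 67.7 kcal/mol in free energy: by -2.6 kcal/mol. The class is counted over 78 steps: their median correction is -3.0 kcal/mol, and four in five of them fall between -4.5 kcal/mol and -2.0 kcal/mol; the step told here lies inside that range. An estimate for a further step of the class: its electronic barrier with 3.0 kcal/mol taken off, give or take 1.5 kcal/mol; at least four counted steps in five bear that out. Checked on this step itself: 67.3 kcal/mol from the rule, 67.7 kcal/mol from the calculation, a distance of 0.4 kcal/mol, inside the margin.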